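`N#CC[N:2]=[N+:4]=[N-:7].CN(C)C(=O)[CH:9]=[C:5](C)C`

Two bonds have to be made, N2-C9 and N7-C5, and the reaction that demands them is drawn as `N#CC[N:2]=[N+:4]=[N-:7].CN(C)C(=O)[CH:9]=[C:5](C)C>>CN(C)C(=O)[C@H:9]1[N:2](CC#N)[N:4]=[N:7][C:5]1(C)C`. As drawn, from left to right, this step is a 1,3-dipolar cycloaddition of an azide to an alkene. Trust nothing yet, and read the atoms off the drawing one by one. In `N#CC[N:2]=[N+:4]=[N-:7]` the chain runs N2, N4, N7. N2 carries a methylene group, and that methylene carries the cyano group. N4 bears the formal positive charge, N7 the formal negative one. In `C[C:5](C)=[CH:9]C(=O)N(C)C` the double bond joins C9 to C5. C9 holds one hydrogen and the dimethylamide group; C5 holds two methyl groups and no hydrogen. So each end of the nitrogen chain has its partner named: N2 goes to C9, N7 goes to C5. Nothing as drawn is cut outright. C9-C5 drops to a single bond, and N2-N4 drops to a single bond.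

The drawn product `CN(C)C(=O)[C@H:9]1[N:2](CC#N)[N:4]=[N:7][C:5]1(C)C` holds a ring of five atoms. Walk round it to check: C9, N2, N4, N7, C5, and back to C9. The methylene with its cyano group stays on N2, the dimethylamide group stays on C9, and both methyl groups stay on C5. The drawing gives neither distances nor energies; those have to come from the calculation.

What does an energy mean in this account, before any is quoted? Unless the sentence names something else, read every energy as electronic energy at B3LYP-D3(BJ)/def2-SVP in the gas phase and every barrier as measured from the complex of the two partners. And what is a bond order when one is quoted? By bond order is meant the Wiberg bond order in the IAO basis, by charge the IAO charge.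

Now the atoms themselves. How far is N2 from C9, and N7 from C5, near the start of the stretch? Once 3% of the stretch of the path in which the bonds change lies behind, the electronic energy at B3LYP-D3(BJ)/def2-SVP in the gas phase has come to 12.8 kcal/mol above the complex of the two partners; N2-C9 measures 2.54 Å (bond order 0.05), N7-C5 measures 2.49 Å (0.06).

Where, then, does the transition state for N2-C9 and N7-C5 lie? The transition state comes at 42% of the stretch of the path in which the bonds change.

Judged by N2-C9 and N7-C5, does that count as early or late? Early or late is judged here by the bond orders: on average the two forming bonds have come 36% of their way at the transition state (early under 40%, late over 60%), which makes it early; the place on the way, in per cent of the stretch, is a second measure. Along the path the bonds change in one stage.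

How high is the barrier to closing N2-C9 and N7-C5? For N2-C9 and N7-C5 the calculation returns a barrier of 23.0 kcal/mol at B3LYP-D3(BJ)/def2-SVP in the gas phase, in electronic energy, above the complex of the two partners, and beside it stands a barrier of 26.4 kcal/mol at ωB97M-V/def2-TZVP//B3LYP-D3(BJ)/def2-SVP in the gas phase, in electronic energy, above the complex of the two partners.

And what do N2-C9 and N7-C5 measure at the transition state itself? Once 42% of the stretch of the path in which the bonds change lies behind, the electronic energy at B3LYP-D3(BJ)/def2-SVP in the gas phase has come to 23.0 kcal/mol above the complex of the two partners; N2-C9 measures 2.18 Å (bond order 0.32), N7-C5 measures 2.07 Å (0.38).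

The point at 42% of that stretch is not the path's end: its energy stands 39.9 kcal/mol above the minimum at the product end of the path. The path as a whole carries a -16.9 kcal/mol reaction energy at B3LYP-D3(BJ)/def2-SVP in the gas phase, in electronic energy, between the minima at the two ends of the path.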